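`C[C@@H:7]1[CH2:1][C:6]([N+](=O)[O-])=[N:4]1`

The nitro group sits on C6 and a methyl group sits on C7 in `C[C@@H:7]1[CH2:1][C:6]([N+](=O)[O-])=[N:4]1>>C/[CH:7]=[N:4]/[C:6]([N+](=O)[O-])=[CH2:1]`. The step drawn here, read from left to right, is a four-electron ring opening of a 1-azetine.

Reading the reactant `C[C@@H:7]1[CH2:1][C:6]([N+](=O)[O-])=[N:4]1` as drawn, its ring has four atoms. C1 is a methylene carbon with two hydrogens, bonded to C6 and to C7. C6 carries the nitro group, has no hydrogen and is joined to N4 by the one double bond in the ring. N4 bears no hydrogen and no group of its own, and it has a single bond to C7. C7 bears the methyl group and one hydrogen, and it is the one stereocentre in the molecule as drawn. The nitrogen of the nitro group has a formal positive charge and one of its oxygens a formal negative charge, so the molecule as a whole is neutral.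

So one reacting carbon carries the nitro group directly, another carries the methyl group, and the methylene carbon lies between them on one side of the ring, with N4 between them on the other side. One bond breaks: C1-C7, the ring bond between the methylene carbon and the carbon with the methyl group. C1-C6 rises to a double bond. N4-C7 rises to a double bond. C6-N4 drops to a single bond. The bonds to the nitro group and to the methyl group are absent from this list of changes, and every hydrogen stays on its carbon.

The product `[CH2:1]=[C:6](/[N:4]=[CH:7]/C)[N+](=O)[O-]` is an open chain with no ring: C6 holds the nitro group beside a methylene end, and C7 has lost its stereocentre.

B3LYP-D3(BJ)/def2-SVP, gas phase, for energies, geometries and harmonic frequencies alike; in this class one molecule passes through the saddle point, and both barriers count from the reactant at its lowest located minimum. The energy that vibrations keep at absolute zero, the zero-point energy, differs between starting point and saddle point: that difference is added. In electronic energy 30.4 kcal/mol, with zero-point energy 28.3 kcal/mol: this reaction's correction comes to -2.1 kcal/mol. Over 329 counted reactions of the class: a median of -1.8 kcal/mol, -2.1 kcal/mol to -1.5 kcal/mol for four in five. What to try on a further reaction of the class: take off 1.8 kcal/mol, allow a margin of 0.3 kcal/mol; at least four cases in five stayed inside that. What the median correction gives here, 28.6 kcal/mol, misses the computed 28.3 kcal/mol by 0.3 kcal/mol: inside the margin.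

How often such an estimate holds was counted on some computed cases of the class; for further cases it may hold less often.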